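The forecaster in this case saw the drawn structures, the bonds that change, the level and the medium; it saw no number of the calculation. Energies, distances and the shape of the saddle point lay outside its view. The reaction as drawn is `COB(OC)[C:2]1=[CH:3][C@@H:6]2[C:7](C(F)(F)F)=[CH:1][C@H:9]1[C:11](=O)[O:10]2>>O=[C:11]=[O:10].COB(OC)[c:2]1[cH:9][cH:1][c:7](C(F)(F)F)[cH:6][cH:3]1`. As drawn, from left to right, this step is a retro-Diels-Alder loss of carbon dioxide from the bicyclic adduct of a 2-pyrone and an alkyne.

The reactant is a bridged bicyclic molecule built on a six-membered carbocycle. That carbocycle runs through C2, C3, C6, C7, C1 and C9, with double bonds drawn at C2-C3 and C1-C7. The bridgehead carbons are C6 and C9. A bridge of two atoms spans them: C9 is joined to the carbonyl carbon C11, C11 is joined to O10, and O10 is joined to C6. The boron atom with its two methoxy groups stands on C2, and the trifluoromethyl group stands on C7. As drawn, two bonds break, C9-C11 and C6-O10. O10-C11 rises to a double bond in the carbon dioxide that leaves. The carbocycle remains behind as a benzene ring, with the boron group and the trifluoromethyl group opposite each other.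

The forecaster reasoned that the new benzene ring and the very stable linear carbon dioxide should make the step strongly downhill. It judged that this driving force should hold the barrier down. The forecaster argued that a cost should remain because both bridgehead carbons would have to leave their tetrahedral geometry and both bonds would have to loosen before the ring could repay anything. The forecaster thought the carbon-oxygen bond the weaker and more polar of the two. It reasoned that the trifluoromethyl group next to C6 should make C6-O10 cleave less eagerly since positive character at C6 would be disfavoured. It reasoned that the boron group next to C9 should ease the loosening of C9-C11. From this it expected both bonds to be stretched well beyond their reactant lengths, and it expected the carbon-carbon bond to be stretched somewhat more. It pictured a transition state roughly midway between the reactant and the separated products, and it expected the ring to be only partly planarized.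

Energy comes next. Throughout, the level is ωB97M-V/def2-TZVP//B3LYP-D3(BJ)/def2-SVP in the gas phase and the energies are given in electronic energy, unless something else is named; a barrier is counted from the reactant at its lowest located minimum. For the step as a whole, the calculation gives a -41.3 kcal/mol reaction energy in electronic energy between the separate, relaxed molecules of the two sides at ωB97M-V/def2-TZVP//B3LYP-D3(BJ)/def2-SVP in the gas phase. On the way to the products the step meets a barrier in electronic energy above the reactant at its lowest located minimum at ωB97M-V/def2-TZVP//B3LYP-D3(BJ)/def2-SVP in the gas phase that comes to 21.3 kcal/mol. The blind forecast of 28.0 kcal/mol for the barrier in electronic energy above the reactant at its lowest located minimum at ωB97M-V/def2-TZVP//B3LYP-D3(BJ)/def2-SVP in the gas phase was 6.7 kcal/mol too high.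

Turning to the carbon-carbon bond of the bridge, the optimised structures have C9-C11 at 1.55 Å at the reactant end of the path and C9-C11 at 1.77 Å at the transition state. The forecast of 2.15 Å for C9-C11 was 0.38 Å too long. At the other bridgehead, the same structures have C6-O10 at 1.46 Å at the reactant end of the path and C6-O10 at 1.91 Å at the transition state. The forecast of 2.05 Å for C6-O10 was 0.14 Å too long, which counts as a hit. The guess that the carbon-carbon bond would be stretched more does not hold: the carbon-oxygen bond is the more stretched of the two.

How far has each bond come by the saddle point? Bond orders are Wiberg bond orders in the IAO basis and charges are IAO charges, at B3LYP-D3(BJ)/def2-SVP. Within the ring, the two drawn double bonds carry a bond order of 1.64 for C1-C7 at the transition state and a bond order of 1.65 for C2-C3. The ring bonds at C9 carry a bond order of 1.13 for C9-C1 and a bond order of 1.08 for C9-C2. Those at C6 carry a bond order of 1.15 for C7-C6 and a bond order of 1.17 for C6-C3. In the departing fragment the calculation assigns a bond order of 1.41 for O10-C11. The two breaking bonds themselves show a bond order of 0.62 for C9-C11 and a bond order of 0.45 for C6-O10. Along the path the bonds change in one stage, and the saddle point carries a synchronicity of 0.79 at the transition state. C9-C11 stands at 32% of its change in bond order at the transition state, and C6-O10 stands at 50% of its change in bond order. C6-O10 is further along than C9-C11 at the transition state. The two breaking bonds have made 41% of their change in bond order on average at the transition state. On the position of the saddle point, the blind forecast that the transition state would be central holds: the saddle point is central.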